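`O[O:2][C@@H:7](O)[CH:9]=[O:3]`

Look at the four atoms where everything happens: O2, C7, C9 and O3. At the saddle point these reacting atoms form a ring of four atoms. You start from `O[O:2][C@@H:7](O)[CH:9]=[O:3]`, in which C7 carries a hydroxyl group and the hydroperoxy group through O2, while its neighbour C9 is the aldehyde carbon, doubly bonded to O3. You end at `O[O:2][C@H:9]1[O:3][C@@H:7]1O`.

What must change to get from one to the other? C7-O2 breaks, and C9-O2 forms, so the hydroperoxy group moves over to the neighbouring carbon. C7-O3 forms as well, and C9-O3 drops to a single bond. The product therefore holds a three-membered ring made of two carbons and one oxygen, with the hydroxyl group on one carbon and the hydroperoxy group on the other.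

Now for the energies, and you need a convention for them: barriers are counted from the minimum at the reactant end of the path; unless something else is named they are given in electronic energy, in the gas phase, at B3LYP-D3(BJ)/def2-SVP. The saddle point and the minima on both sides were optimised at that level, and every other level is a single point on those structures.

How high is the climb, and how far does the number differ from one level to another? For this saddle point, the barrier in electronic energy above the minimum at the reactant end of the path in the gas phase, always with the saddle point and the minima on both sides as optimised at B3LYP-D3(BJ)/def2-SVP, comes to 55.9 kcal/mol at B3LYP-D3(BJ)/def2-SVP, 55.5 kcal/mol at B3LYP/def2-SVP, 59.4 kcal/mol at M06-2X/def2-TZVP and 56.5 kcal/mol at ωB97M-V/def2-TZVP.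

What about the two ends of the path? The geometry's own level yields a reaction energy of 22.1 kcal/mol in electronic energy between the minima at the two ends of the path at B3LYP-D3(BJ)/def2-SVP in the gas phase. Leave the dispersion term out and you get a reaction energy of 20.9 kcal/mol in electronic energy between the minima at the two ends of the path at B3LYP/def2-SVP//B3LYP-D3(BJ)/def2-SVP in the gas phase. Next you have a reaction energy of 17.6 kcal/mol in electronic energy between the minima at the two ends of the path at M06-2X/def2-TZVP//B3LYP-D3(BJ)/def2-SVP in the gas phase. The remaining level supplies a reaction energy of 19.2 kcal/mol in electronic energy between the minima at the two ends of the path at ωB97M-V/def2-TZVP//B3LYP-D3(BJ)/def2-SVP in the gas phase.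

Which way does each shift in the barrier go, and by how much? Take the dispersion term by itself: at B3LYP-D3(BJ)/def2-SVP, in electronic energy, the D3(BJ) dispersion term moves the barrier, counted from the minimum at the reactant end of the path, by 0.4 kcal/mol, which counts as about the same. Then the two other levels, in the same order as above. Set against B3LYP-D3(BJ)/def2-SVP, M06-2X/def2-TZVP//B3LYP-D3(BJ)/def2-SVP raises the barrier, counted from the minimum at the reactant end of the path, by 3.5 kcal/mol, both in electronic energy in the gas phase. Set against B3LYP-D3(BJ)/def2-SVP, ωB97M-V/def2-TZVP//B3LYP-D3(BJ)/def2-SVP moves the barrier, counted from the minimum at the reactant end of the path, by 0.6 kcal/mol, which counts as about the same, both in electronic energy in the gas phase.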